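`N[CH:7]1[CH2:4][O:5][CH:9]1O`

The bonds that change lie in a ring of four reacting atoms at the saddle point: C7, C4, O5 and C9. In the reactant `N[CH:7]1[CH2:4][O:5][CH:9]1O` these atoms are joined to one another by single bonds; C7 carries the amino group and C9 the hydroxyl group, while C4 is a methylene carbon bonded to O5. The step is `N[CH:7]1[CH2:4][O:5][CH:9]1O>>N/[CH:7]=[CH:9]\O.[O:5]=[CH2:4]`. C7-C4 breaks and C9-O5 breaks. C9-C7 rises to a double bond, and C4-O5 rises to a double bond. One molecule thus gives two, `N/C=C\O` and `C=O`, and the amino and hydroxyl groups stay on the carbon atoms that bore them at the start.

The saddle point and the minima on both sides of it were optimised at B3LYP-D3(BJ)/def2-SVP in the gas phase; each other level enters as a single point on those structures. Two matters are open. How high is the barrier to this cleavage at the level of the geometries? What do the two other levels make of the same stationary points? A convention comes before any value: unless something else is named, an energy here is an electronic energy at B3LYP-D3(BJ)/def2-SVP in the gas phase, and a barrier is counted from the minimum at the reactant end of the path.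

For the cleavage of `NC1COC1O` the optimisation level yields a 58.5 kcal/mol barrier in electronic energy above the minimum at the reactant end of the path at B3LYP-D3(BJ)/def2-SVP in the gas phase. The second level in the series returns a 59.2 kcal/mol barrier in electronic energy above the minimum at the reactant end of the path at B3LYP/def2-SVP//B3LYP-D3(BJ)/def2-SVP in the gas phase. The third level assigns the step a 61.2 kcal/mol barrier in electronic energy above the minimum at the reactant end of the path at M06-2X/def2-TZVP//B3LYP-D3(BJ)/def2-SVP in the gas phase.

The reaction energies are a separate matter. Between the two ends of the path the calculation finds a reaction energy of 5.8 kcal/mol in electronic energy between the minima at the two ends of the path at B3LYP-D3(BJ)/def2-SVP in the gas phase. The next level has a reaction energy of 5.4 kcal/mol in electronic energy between the minima at the two ends of the path at B3LYP/def2-SVP//B3LYP-D3(BJ)/def2-SVP in the gas phase. The remaining level comes to a reaction energy of 10.2 kcal/mol in electronic energy between the minima at the two ends of the path at M06-2X/def2-TZVP//B3LYP-D3(BJ)/def2-SVP in the gas phase.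

What this case shows about the barrier from level to level is confined to these three levels and this one saddle point. Taken in the same sequence, set against B3LYP-D3(BJ)/def2-SVP, B3LYP/def2-SVP//B3LYP-D3(BJ)/def2-SVP moves the barrier, counted from the minimum at the reactant end of the path, by 0.6 kcal/mol, which counts as about the same, both in electronic energy in the gas phase. For the remaining level, set against B3LYP-D3(BJ)/def2-SVP, M06-2X/def2-TZVP//B3LYP-D3(BJ)/def2-SVP raises the barrier, counted from the minimum at the reactant end of the path, by 2.6 kcal/mol, both in electronic energy in the gas phase.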